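The forecaster's first thought on seeing the two structures concerned the six-membered ring that carries the ether oxygen. Drawn with labels on the reacting atoms, the step is `O=C(OC)Nc1c2CCC[C@@H]([c:4]2[cH:10][cH:11][c:1]1[O:7][C:8](C)([CH:6]=[CH2:5])C)C1NCCN=1>>[C@@H]1(CCCC2[C:4]1=[CH:10][C@@H:11]([CH2:5][CH:6]=[C:8](C)C)[C:1](C=2NC(=O)OC)=[O:7])C1NCCN=1`. As drawn, the step is the Claisen rearrangement of an allyl aryl ether.

In the reactant, O7 joins C1 of a benzene ring to C8, and C8 carries two methyl groups and a vinyl group made up of C6 and C5. One neighbour of C1 in the ring is C11, which bears hydrogen and is bonded to C10. The other neighbour bears the nitrogen of a methyl carbamate. C4 belongs to a second six-membered ring fused to the benzene ring, and the saturated carbon attached to C4 carries a five-membered ring with two nitrogen atoms. In the product, the ring is no longer a benzene ring: C1 is a ketone carbon, and C11 keeps its hydrogen and has gained the chain that ends in C8. Between the two drawn structures, C5-C11 forms and C8-O7 breaks. O7-C1 and C6-C8 each rise to a double bond, and C5-C6 becomes a single bond. Within the ring, C1-C11 and C11-C10 drop to single bonds, and C10-C4 gains double-bond character.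

The forecaster reasoned that the ring would resist giving up its aromatic character. It argued that the tertiary allylic C8 should weaken the carbon-oxygen bond. It reasoned that C8 should also stabilise a developing positive charge on the allyl fragment, and it pictured the oxygen side as phenoxide-like. It expected the electron-rich ring and the neighbouring carbamate group to favour departure from the ether. The forecaster concluded that the barrier should lie below that of the parent allyl aryl ether. The forecaster expected the two methyl groups to loosen the transition state. It reasoned that the tertiary allyl terminus should leave easily, so the carbon-oxygen bond should be well stretched. It judged that the terminal methylene would attack freely but that C11 would resist, so C5-C11 should be long as well.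

Energies come next, and for them barriers start from the starting minimum, as gas-phase electronic energy. The source of the structures and energies is OrbMol v2 (a neural network potential). The climb to the saddle point comes out as a barrier of 30.6 kcal/mol. The blind guess of 31.0 kcal/mol for the barrier proved 0.4 kcal/mol too high. The step as a whole has a reaction energy that comes to 3.9 kcal/mol between the two end minima. The path was followed from a single starting conformer.

The structure of the saddle point is the next question. Wiberg bond orders were computed with GFN2-xTB. Around the ring, the optimised structure shows C1-C11 with a bond order of 1.21 in the transition structure, C11-C10 with a bond order of 1.28 and C10-C4 with a bond order of 1.55. On the oxygen side stands O7-C1 with a bond order of 1.42. The allyl unit has C6-C8 with a bond order of 1.39 and C5-C6 with a bond order of 1.51.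

Now the carbon-oxygen bond. The reactant has C8-O7 at 1.46 Å at the reactant end. The saddle point has C8-O7 with a bond order of 0.28 in the transition structure and a C8-O7 distance of 2.11 Å at the saddle point. The guess of 2.35 Å for C8-O7 ended up 0.24 Å too long.

The carbon-carbon bond is the remaining one. The product has a C5-C11 separation of 1.57 Å at the path's product end. The saddle point shows C5-C11 with a bond order of 0.31 at the transition state and a C5-C11 distance of 2.19 Å at the saddle. The guess of 2.45 Å for C5-C11 turned out 0.26 Å too long. The potential mimics ωB97M-V with def2-TZVPD. The energy of the saddle point was lowered by three tenths of a kcal/mol, a correction fitted to DFT on like steps.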